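Note to self on this step, as drawn: `CO[C:3]1=[C:9](C)[CH2:6]O[CH2:8]1>>CO[c:3]1[c:9](C)[cH:6]o[cH:8]1.[H][H]`.

The forecaster reasoned that the ring would turn into a furan, and that this change would be the driving force. As drawn, from left to right, this step is a loss of dihydrogen from a five-membered ring (a 1,4-elimination across the ring). Reading the drawing: C3 carries the methoxy group, C9 carries the methyl group, and C9-C3 is the double bond. C6 and C8 both sit next to the ring oxygen. H6-C6 and C8-H8 break and H6-H8 forms.

The forecaster reasoned that the cost of the step would come from two strong carbon-hydrogen bonds largely breaking in the same transition state. It reasoned that the forming hydrogen-hydrogen bond would pay back only part of that cost. Both hydrogens would have to lean toward the ring interior, and that demand should add to the barrier. The forecaster thought that the ring oxygen would weaken both breaking bonds somewhat through its lone pairs. The methoxy and methyl groups should make the emerging ring electron-rich and slightly ease the transition state. The forecaster concluded that the barrier would sit a little below that of a bare carbocyclic analogue.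

For the geometry, the forecaster expected both breaking bonds to be stretched substantially yet unbroken. It expected the new hydrogen-hydrogen bond to be fairly short already. Bond breaking would be considerable, but the hydrogen molecule would still be unfinished and the ring carbons would be only partway to their final geometry, so the forecaster judged the transition state to be central.

Now the calculation, which locates a saddle point with a single imaginary frequency of 1588i cm-1. Computed, the two bonds that break have H6-C6 measuring 1.11 Å at the reactant end of the path and C8-H8 measuring 1.11 Å. The optimised structure then has H6-C6 measuring 1.51 Å at the transition state. The forecast of 1.45 Å for H6-C6 came out 0.06 Å too short, which counts as a hit. The other breaking bond has C8-H8 measuring 1.51 Å. For the forming bond there is H6-H8 measuring 1.06 Å, and the forecast of 0.98 Å for H6-H8 came out 0.08 Å too short, which counts as a hit. Next comes H6-H8 measuring 0.76 Å at the product end of the path.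

On to the bonding itself. The bond orders are of Wiberg's kind, in the IAO basis and the charges are IAO charges, at B3LYP-D3(BJ)/def2-SVP. The forming and breaking bonds carry H6-H8 with a bond order of 0.43 at the transition state, H6-C6 with a bond order of 0.46 and C8-H8 with a bond order of 0.46. H6-H8 stands at 43% of its change in bond order, and H6-C6 stands at 51% of its change in bond order. C8-H8 stands at 51% of its change in bond order. On average the three forming and breaking bonds stand at 48% of their change in bond order, and the blind forecast that the transition state would be central holds: the transition state is central. Along the path the bonds change in one stage, and along the path C8-H8 and H6-C6 change together.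

In the drawing, C6-C9 and C3-C8 rise to double bonds and C9-C3 drops to a single bond. The ring bonds show C6-C9 with a bond order of 1.24 at the transition state, C3-C8 with a bond order of 1.20 and C9-C3 with a bond order of 1.49. On H6 and H8 the charges begin with H6 with a charge of 0.11 e at the reactant end of the path and H8 with a charge of 0.12 e. Next come H6 with a charge of -0.02 e at the transition state and H8 with a charge of 0.00 e. As for the motion over the saddle, H6-H8 makes up 53% of the stretching of the three forming and breaking bonds in the imaginary mode. H6-C6 makes up 23% of the stretching of the three forming and breaking bonds in the imaginary mode, and C8-H8 makes up 24% of the stretching of the three forming and breaking bonds in the imaginary mode.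

Now the energies. Unless something else is named, an energy here is an electronic energy at ωB97M-V/def2-TZVP on geometries from B3LYP-D3(BJ)/def2-SVP in the gas phase, and a barrier is counted from the reactant at its lowest located minimum. For the overall step the calculation has a 15.8 kcal/mol reaction energy in electronic energy between the separate, relaxed molecules of the two sides at ωB97M-V/def2-TZVP//B3LYP-D3(BJ)/def2-SVP in the gas phase. The climb itself comes out as a barrier of 54.8 kcal/mol in electronic energy above the reactant at its lowest located minimum at ωB97M-V/def2-TZVP//B3LYP-D3(BJ)/def2-SVP in the gas phase. The blind forecast of 52.0 kcal/mol for the barrier in electronic energy above the reactant at its lowest located minimum at ωB97M-V/def2-TZVP//B3LYP-D3(BJ)/def2-SVP in the gas phase came out 2.8 kcal/mol too low.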